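`CC(C)C[N+:2](=[CH2:7])[CH-:3]/[CH:5]=[CH:4]/C>>CC(C)C[N:2]1[CH2:7][C@H:4](C)[CH:5]=[CH:3]1`

`C/[CH:4]=[CH:5]/[CH-:3][N+:2](c1ccc(C#N)cc1)=[CH2:7]>>C[C@H:4]1[CH2:7][N:2](c2ccc(C#N)cc2)[CH:3]=[CH:5]1`

The two reactions shown share their class: either one, taken from left to right as drawn, is a 1,5-electrocyclisation of a C-vinyl azomethine ylide.

One group separates the two reactions: the isobutyl member has an isobutyl group on N2, and the 4-cyanophenyl member has a 4-cyanophenyl group there. On the left-hand side of each member stands an open chain with two formal charges, plus on N2 and minus on C3. N2 has a double bond to the methylene carbon C7 and a single bond to C3; C3 is joined to C5, and C5 has a double bond to C4, which carries the methyl group. On the right-hand side of each member stands a neutral five-membered ring. The same changes apply to both members. C7-C4 is the new bond, and it closes the ring. N2-C7 drops to a single bond. C5-C4 drops to a single bond as well. C3-C5 rises to a double bond. C4 is a stereocentre on the right-hand side. The changed group is bonded directly to N2 on both sides, and N2 is an atom whose bonds change. The isobutyl group is attached through its methylene carbon, the 4-cyanophenyl group through a ring carbon. The cyano group stands para to that ring carbon, away from the atoms whose bonds change.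

Reaction energies are ranked with their signs, the more negative being the lower, and not ranked at 1.0 kcal/mol or less apart; both reaction energies are defined alike: the difference between the reactant and the product, each at its lowest located minimum, with the left-hand side subtracted; what is compared throughout is the electronic reaction energy in the gas phase; the four numbers rest on the structures optimised at B3LYP-D3(BJ)/def2-SVP. The isobutyl member has a reaction energy of -39.3 kcal/mol at M06-2X/def2-TZVP, the 4-cyanophenyl member one of -48.9 kcal/mol; the 4-cyanophenyl member's reaction energy is the lower of the two, by 9.6 kcal/mol. At ωB97M-V/def2-TZVP the reaction energy of the isobutyl member is -43.9 kcal/mol and that of the 4-cyanophenyl member -51.9 kcal/mol; the difference comes to 8.0 kcal/mol, and the lower value belongs to the 4-cyanophenyl member. On paper, the 4-cyanophenyl member's reaction forwards and the isobutyl member's backwards add up to an exchange, whose energy is the 4-cyanophenyl member's reaction energy less the isobutyl member's. The isobutyl member's reaction energy shifts by -4.6 kcal/mol between M06-2X/def2-TZVP and ωB97M-V/def2-TZVP; the 4-cyanophenyl member's shifts by -3.0 kcal/mol; with its sign, the difference is -9.6 kcal/mol before and -8.0 kcal/mol after the change, 1.6 kcal/mol apart. For this class the count runs over 154 pairs, which draw on 112 reactions: by size, reaction energies shift by 3.7 kcal/mol in the median and differences change by 0.3 kcal/mol; eight in ten differences change by no more than 0.7 kcal/mol; 125 pairs can be ranked at M06-2X/def2-TZVP, and at ωB97M-V/def2-TZVP the ranking is unchanged in 117, reversed in none and lost, as too close, in 8; this pair is one of the pairs counted for the class. On a further pair from this class, no correction is applied: the difference at M06-2X/def2-TZVP is taken over at ωB97M-V/def2-TZVP, and eight times out of ten that misses by 0.7 kcal/mol or less; in 117 of the 125 ranked pairs the lower member stays the same; for a single reaction energy the median shift is 3.7 kcal/mol: at least twice a difference's 0.3 kcal/mol; the 0.7 kcal/mol reflects how the differences scatter, not how accurate either level is. In this pair the difference changes by 1.6 kcal/mol, outside the rule's 0.7 kcal/mol; at M06-2X/def2-TZVP as at ωB97M-V/def2-TZVP, the lower reaction energy belongs to the 4-cyanophenyl member.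

How often such an estimate holds was counted on some computed cases of the class; for further cases it may hold less often.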